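In `[H]/N=[C:7](/N)[O:8]/[N:5]=[N:1]/[H]>>[H]/N=[C:7](N)\[N+:5](=[N:1]/[H])[O-:8]`, the bond to be made is C7-N5 and the bond to be broken is C7-O8. A carbon-nitrogen bond forms and a carbon-oxygen bond breaks: this pattern the step shares with the other members of its class, steps that start from one molecule, all from two public data sets, all recomputed alike. For the class it counts which bonds change and which of them share an atom, nothing else in the molecule; no member has more than 10 non-hydrogen atoms.

What is the starting molecule? It is an open chain with no ring and no formal charge. C7 stands at one end of the chain and carries three groups: a doubly bonded imine nitrogen with one hydrogen, an amino group, and O8. O8 is singly bonded to C7 and to N5. N5 is doubly bonded to N1, and N1, at the other end of the chain, bears one hydrogen.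

Which atoms does the new bond join? C7 and N5 are the two neighbours of O8 in the chain, so the new bond links the two atoms that O8 bridges. C7 passes from O8 to N5 and takes the imine nitrogen and the amino group with it.

What do the reacting atoms form at the saddle point? There, C7, O8 and N5 form a ring of three atoms, and N1 lies outside it.

What is new in the product? N5 now bears C7 as well as O8 and N1, and carries a formal positive charge. O8 is bonded to N5 alone and carries a formal negative charge.

Gas phase, electronic energies, barriers from the minimum at the reactant end of the path; the geometries come from B3LYP-D3(BJ)/def2-SVP.

+3.6 kcal/mol: by so much this step's barrier moves from B3LYP-D3(BJ)/def2-SVP, 52.5 kcal/mol, to ωB97M-V/def2-TZVP, 56.1 kcal/mol. Of its class 120 steps are computed alike: for them that move has a median of -0.6 kcal/mol, and eight of ten lie between -2.1 kcal/mol and +3.6 kcal/mol: this step lies at the upper edge of that span. A median move of -0.6 kcal/mol is less than the scatter around it: the allowance counts for more than the median; what carries over to a next step computed alike is the barrier at B3LYP-D3(BJ)/def2-SVP plus the class's median, with an allowance of 4.2 kcal/mol, as an estimate of the barrier at ωB97M-V/def2-TZVP: eight of ten or more of the counted steps lay inside. If nothing is added, this step's barrier at B3LYP-D3(BJ)/def2-SVP is 3.6 kcal/mol off the one at ωB97M-V/def2-TZVP; with the median added the sum reads 51.9 kcal/mol and misses by 4.2 kcal/mol: within the allowance; for this one step adding the median widens the miss. This step is one of the 120 steps counted.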